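`CC(=O)c1ccc([N@@+:2](C)([CH2:1][C:9]#[CH:4])[O-:8])cc1`

The question is how high the barrier of this step comes out at each of several levels of theory, all on one set of optimised structures.

N2 carries a positive formal charge and four groups: a methyl group, an aryl ring with an acetyl group on the ring carbon opposite, the negatively charged oxygen O8, and the methylene carbon C1. From C1 a chain runs on to C9 and then to the terminal alkyne carbon C4, which bears one hydrogen. The reaction as drawn is `CC(=O)c1ccc([N@@+:2](C)([CH2:1][C:9]#[CH:4])[O-:8])cc1>>CC(=O)c1ccc([N:2](C)[O:8][CH:4]=[C:9]=[CH2:1])cc1`. The new bond C4-O8 forms and C1-N2 breaks. C9-C1 rises to a double bond, and the triple bond C4-C9 becomes a double bond. The methyl group and the aryl ring stay on N2. As drawn, from left to right, this step is a [2,3] shift of propargylamine N-oxides to O-allenyl hydroxylamines.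

The saddle point and the minima on both sides were optimised at B3LYP-D3(BJ)/def2-SVP, and every other level is a single point on those geometries. What barrier does each level give for this saddle point? What reaction energy goes with it? How far does each barrier stand from the one at the geometry's own level?

For the energies, unless something else is named, an energy here is an electronic energy at B3LYP-D3(BJ)/def2-SVP in the gas phase and a barrier is counted from the reactant at its lowest located minimum. The geometry's own level yields a barrier that comes to 12.1 kcal/mol in electronic energy above the reactant at its lowest located minimum at B3LYP-D3(BJ)/def2-SVP in the gas phase. A first single point brings a barrier that comes to 13.1 kcal/mol in electronic energy above the reactant at its lowest located minimum at B3LYP/6-31G(d)//B3LYP-D3(BJ)/def2-SVP in the gas phase. Changing the basis set, the calculation has a barrier that comes to 11.8 kcal/mol in electronic energy above the reactant at its lowest located minimum at B3LYP/def2-SVP//B3LYP-D3(BJ)/def2-SVP in the gas phase. A further functional on that basis set delivers a barrier that comes to 18.6 kcal/mol in electronic energy above the reactant at its lowest located minimum at ωB97X-D/def2-SVP//B3LYP-D3(BJ)/def2-SVP in the gas phase. Next stands a barrier that comes to 22.0 kcal/mol in electronic energy above the reactant at its lowest located minimum at ωB97M-V/def2-TZVP//B3LYP-D3(BJ)/def2-SVP in the gas phase. The last single point gives a barrier that comes to 23.0 kcal/mol in electronic energy above the reactant at its lowest located minimum at M06-2X/6-311+G(d,p)//B3LYP-D3(BJ)/def2-SVP in the gas phase.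

Now the reaction energies, in the same order. The geometry's own level yields a reaction energy of -27.5 kcal/mol in electronic energy between the reactant and the product, each at its lowest located minimum at B3LYP-D3(BJ)/def2-SVP in the gas phase. The first single point brings a reaction energy of -27.9 kcal/mol in electronic energy between the reactant and the product, each at its lowest located minimum at B3LYP/6-31G(d)//B3LYP-D3(BJ)/def2-SVP in the gas phase. The second has a reaction energy of -30.5 kcal/mol in electronic energy between the reactant and the product, each at its lowest located minimum at B3LYP/def2-SVP//B3LYP-D3(BJ)/def2-SVP in the gas phase. The third delivers a reaction energy of -26.7 kcal/mol in electronic energy between the reactant and the product, each at its lowest located minimum at ωB97X-D/def2-SVP//B3LYP-D3(BJ)/def2-SVP in the gas phase. The fourth comes with a reaction energy of -19.6 kcal/mol in electronic energy between the reactant and the product, each at its lowest located minimum at ωB97M-V/def2-TZVP//B3LYP-D3(BJ)/def2-SVP in the gas phase. The fifth gives a reaction energy of -17.9 kcal/mol in electronic energy between the reactant and the product, each at its lowest located minimum at M06-2X/6-311+G(d,p)//B3LYP-D3(BJ)/def2-SVP in the gas phase.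

That leaves the shifts of the barrier against the geometry's own level. For the first single point, set against B3LYP-D3(BJ)/def2-SVP, B3LYP/6-31G(d)//B3LYP-D3(BJ)/def2-SVP moves the barrier, counted from the reactant at its lowest located minimum, by 1.0 kcal/mol: the two values count as about the same; both barriers are in electronic energy in the gas phase. As for the dispersion term, at B3LYP-D3(BJ)/def2-SVP, in electronic energy, the D3(BJ) dispersion term moves the barrier, counted from the reactant at its lowest located minimum, by 0.3 kcal/mol: the two values count as about the same. With the third single point, set against B3LYP-D3(BJ)/def2-SVP, ωB97X-D/def2-SVP//B3LYP-D3(BJ)/def2-SVP raises the barrier, counted from the reactant at its lowest located minimum, by 6.5 kcal/mol; both barriers are in electronic energy in the gas phase. For the fourth, set against B3LYP-D3(BJ)/def2-SVP, ωB97M-V/def2-TZVP//B3LYP-D3(BJ)/def2-SVP raises the barrier, counted from the reactant at its lowest located minimum, by 9.9 kcal/mol; both barriers are in electronic energy in the gas phase. Finally, set against B3LYP-D3(BJ)/def2-SVP, M06-2X/6-311+G(d,p)//B3LYP-D3(BJ)/def2-SVP raises the barrier, counted from the reactant at its lowest located minimum, by 10.9 kcal/mol; both barriers are in electronic energy in the gas phase.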